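`F[C:7]([CH:9]=[CH2:5])=[CH2:2].COC(=O)[C:1](F)=[CH2:8]`

The bonds change in a ring of six reacting atoms at the saddle point, made up of C1, C2, C7, C9, C5 and C8; the calculation locates this saddle point in the exo arrangement with the diene s-cis. Four of these atoms come from the diene `F[C:7]([CH:9]=[CH2:5])=[CH2:2]`, which bears a fluorine on C7. The other two, C1 and C8, belong to the alkene `COC(=O)[C:1](F)=[CH2:8]`, where C1 carries both a fluorine and the methyl ester group and C8 is a methylene end. The drawn structures fix what must happen. C5-C8 forms and C2-C1 forms, so the two methylene ends of the diene become joined to the two alkene carbons. C5-C9 drops to a single bond, C7-C2 drops to a single bond and C8-C1 drops to a single bond, while C9-C7 rises to a double bond. The product `COC(=O)[C@@:1]1(F)[CH2:8][CH2:5][CH:9]=[C:7](F)[CH2:2]1` is a cyclohexene in which the fluorine of the diene stays on the remaining double bond and C1 has become a stereocentre with four different neighbours.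

The saddle point and the minima on both sides were optimised once only, and every other level treated below is a single point on those geometries. How high is the barrier, and how does its value depend on the level named with it? As to conventions, the level is B3LYP-D3(BJ)/def2-SVP in the gas phase and the energies are given in electronic energy, unless something else is named; a barrier is counted from the separated molecules. With the geometry's own level the optimised structures yield a barrier in electronic energy above the separated molecules at B3LYP-D3(BJ)/def2-SVP in the gas phase that comes to 13.6 kcal/mol. The accompanying quantity for the whole step is a reaction energy in electronic energy between the separate, relaxed molecules of the two sides at B3LYP-D3(BJ)/def2-SVP in the gas phase that comes to -47.5 kcal/mol.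

What do the three other levels make of the same step? Taken by name, the nearest relative comes next, and the single points there give a barrier in electronic energy above the separated molecules at B3LYP/6-31G(d)//B3LYP-D3(BJ)/def2-SVP in the gas phase that comes to 22.0 kcal/mol. Stated as a difference, going from B3LYP-D3(BJ)/def2-SVP to B3LYP/6-31G(d)//B3LYP-D3(BJ)/def2-SVP, in electronic energy in the gas phase, raises the barrier, counted from the separated molecules, by 8.4 kcal/mol. For the two sides of the reaction this level returns a reaction energy in electronic energy between the separate, relaxed molecules of the two sides at B3LYP/6-31G(d)//B3LYP-D3(BJ)/def2-SVP in the gas phase that comes to -40.4 kcal/mol.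

The two remaining levels share a basis set. One of them leads to a barrier in electronic energy above the separated molecules at PBE0-D3(BJ)/def2-TZVP//B3LYP-D3(BJ)/def2-SVP in the gas phase that comes to 14.1 kcal/mol, and going from B3LYP-D3(BJ)/def2-SVP to PBE0-D3(BJ)/def2-TZVP//B3LYP-D3(BJ)/def2-SVP, in electronic energy in the gas phase, moves the barrier, counted from the separated molecules, by 0.5 kcal/mol, which counts as about the same. Its companion value is a reaction energy in electronic energy between the separate, relaxed molecules of the two sides at PBE0-D3(BJ)/def2-TZVP//B3LYP-D3(BJ)/def2-SVP in the gas phase that comes to -51.6 kcal/mol. The other yields a barrier in electronic energy above the separated molecules at ωB97X-D/def2-TZVP//B3LYP-D3(BJ)/def2-SVP in the gas phase that comes to 20.9 kcal/mol, alongside a reaction energy in electronic energy between the separate, relaxed molecules of the two sides at ωB97X-D/def2-TZVP//B3LYP-D3(BJ)/def2-SVP in the gas phase that comes to -48.2 kcal/mol. Against the level of the geometry, going from B3LYP-D3(BJ)/def2-SVP to ωB97X-D/def2-TZVP//B3LYP-D3(BJ)/def2-SVP, in electronic energy in the gas phase, raises the barrier, counted from the separated molecules, by 7.2 kcal/mol.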